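In `CC(=O)O[CH:8]=[CH2:9].C[C:5](=[O:1])[O:2][OH:7]>>CC(=O)O[C@@H:8]1[CH2:9][O:7]1.C[C:5]([OH:1])=[O:2]` the bonds to be made are C9-O7, C8-O7 and H7-O1, and the bonds to be broken are O7-H7 and O7-O2. The step drawn here, read from left to right, is an epoxidation of an alkene by a peracid (the Prilezhaev reaction).

The alkene is vinyl acetate. Its double bond joins C8 and C9. C9 is a terminal methylene carbon, bearing two hydrogens. C8 bears one hydrogen and the single-bonded oxygen of the acetate group, whose carbonyl carbon carries a methyl group. The oxidant is peracetic acid, in which C5 carries a methyl group, a double bond to O1 and a single bond to O2. O2 is bound to O7, and O7 bears H7.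

On the alkene, C8-O7 and C9-O7 are new bonds, and C9-C8 drops to a single bond. On the peracid, O7-O2 breaks and O7-H7 breaks, while H7-O1 is a new bond. C5-O1 drops to a single bond, and O2-C5 rises to a double bond. The two oxygens on C5 exchange roles: O1, the carbonyl oxygen of the peracid, becomes the hydroxyl oxygen of acetic acid, and O2, once a peroxide oxygen, becomes its carbonyl oxygen. The acetate group on C8 and the methyl group on C5 are drawn unchanged on both sides.

New in the other product is a three-membered ring of C8, C9 and O7, an epoxide. C8 now bears the acetate oxygen and one hydrogen in a defined configuration, and C9 keeps its two hydrogens.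

Electronic energies in the gas phase, barriers from the separated molecules; both levels on geometries from B3LYP-D3(BJ)/def2-SVP. From B3LYP/def2-SVP to B3LYP-D3(BJ)/def2-SVP this step's barrier goes from 16.5 kcal/mol to 11.8 kcal/mol: by -4.7 kcal/mol. For that change the class's median is -4.3 kcal/mol over 149 steps computed alike; eight of ten lie between -5.4 kcal/mol and -3.5 kcal/mol; this step lies inside that span. Add the class's median to a barrier at B3LYP/def2-SVP: in eight of ten or more of these steps the sum lay within 1.1 kcal/mol of the barrier at B3LYP-D3(BJ)/def2-SVP; on a next step of the class allow for as much. This step's own sum, 12.2 kcal/mol, misses its barrier at B3LYP-D3(BJ)/def2-SVP by 0.4 kcal/mol: within the allowance.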